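In the reactant, `CC(=O)/[CH:8]=[CH:5]/[CH2:7][N:4]=[N+:9]=[N-:2]`, an acetyl group sits on C8, which also carries one hydrogen and is drawn double-bonded to C5. C5 carries one hydrogen and joins C7, a methylene carbon that bears the azide group through N4. The double bond between C8 and C5 is drawn trans. The product is `CC(=O)[C@@H:8]([CH:5]=[CH2:7])[N:2]=[N+:9]=[N-:4]`. The step drawn here, read from left to right, is a [3,3]-sigmatropic shift of an allylic azide (Winstein rearrangement).

The six reacting atoms lie in one open chain in the reactant: C8, C5, C7, N4, N9, N2. Neither molecule contains a ring as drawn. Within the azide group, N4 is the nitrogen attached to carbon, N9 is the central nitrogen with the formal positive charge, and N2 is the terminal nitrogen with the formal negative charge. C5 stands between the carbon that bears the acetyl group and the carbon that bears the azide group.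

One bond forms and one breaks: the new bond N2-C8 joins the terminal nitrogen to the acetyl-bearing carbon, and N4-C7 breaks. C7-C5 rises to a double bond, and C5-C8 drops to a single bond. N4-N9 and N9-N2 are drawn double on both sides of the arrow. The formal negative charge stands on N2 in the reactant and on N4 in the product. C8 now bears the acetyl group, a vinyl group made up of C5 and C7, the azide group through N2, and one hydrogen, and it is drawn as a stereocentre of one configuration.

On geometries from B3LYP-D3(BJ)/def2-SVP throughout: electronic energies in the gas phase, with barriers from the reactant at its lowest located minimum. This step's barrier is 29.1 kcal/mol at B3LYP/def2-SVP and 26.0 kcal/mol at B3LYP-D3(BJ)/def2-SVP: it moves by -3.1 kcal/mol. Of its class 54 steps are computed alike: for them that move has a median of -2.7 kcal/mol, and eight of ten lie between -3.1 kcal/mol and -2.2 kcal/mol: this step lies at the lower edge of that span. A next step of this class computed alike: its barrier at B3LYP/def2-SVP plus the class's median, give or take 0.5 kcal/mol, is what to expect at B3LYP-D3(BJ)/def2-SVP: it held in eight of ten or more of these steps. For this step too the sum came within the allowance: 26.4 kcal/mol, 0.4 kcal/mol from its barrier at B3LYP-D3(BJ)/def2-SVP; taken as it is, the barrier at B3LYP/def2-SVP misses that at B3LYP-D3(BJ)/def2-SVP by 3.1 kcal/mol; this step is itself among the 54 steps counted.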